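`c1ccc(C[C@H:8]2[CH:5]=[CH:7][CH2:6]2)cc1>>c1ccc(C/[CH:8]=[CH:5]/[CH:7]=[CH2:6])cc1`

`CC(C)C[C@H:8]1[CH:5]=[CH:7][CH2:6]1>>CC(C)C/[CH:8]=[CH:5]/[CH:7]=[CH2:6]`

Each of the two reactions drawn here, read from left to right, is an electrocyclic ring opening of a cyclobutene.

The benzyl member carries a benzyl group on C8 and the isobutyl member carries an isobutyl group there, and that is the single change between the two structures. Each group is tied to the ring through a methylene carbon. Behind that methylene stands a phenyl ring in the benzyl member and a carbon with two methyl groups in the isobutyl member. Each reactant is a cyclobutene, a ring of four carbon atoms holding one double bond. Going round the ring from the substituted carbon, the atoms are C8, C5, C7 and C6; C5 and C7 share the double bond, and C6 is a methylene.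

The bond changes are the same for both members. C8-C6 breaks, and that opens the ring. C8-C5 rises to a double bond. C7-C6 rises to a double bond. C5-C7 drops to a single bond. The changed group sits directly on C8, one end of the breaking bond. Each product is an open chain with two double bonds joined through C5-C7, a methylene end at C6 and the group on C8, with the C8-C5 double bond drawn trans.

No structure is optimised anew for either level: the geometries are those of B3LYP-D3(BJ)/def2-SVP; the zero of both barriers is the reactant at its lowest located minimum; at 1.0 kcal/mol or less a gap counts as too close to call; electronic energy and the gas phase apply to every barrier here.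

At B3LYP/def2-SVP, the benzyl member has a barrier of 34.4 kcal/mol and the isobutyl member one of 32.6 kcal/mol: the isobutyl member has the lower barrier, by 1.8 kcal/mol.

At B3LYP-D3(BJ)/def2-SVP the calculation gives 33.4 kcal/mol for the benzyl member and 32.6 kcal/mol for the isobutyl member; with 0.8 kcal/mol between the two, the barriers are too close to call.

With the change of level the benzyl member's barrier moves by -1.0 kcal/mol and the isobutyl member's by 0.0 kcal/mol; with its sign, as the isobutyl member's barrier less the benzyl member's, the gap reads -1.8 kcal/mol and then -0.8 kcal/mol: a move of 1.0 kcal/mol.

For the 177 pairs counted in this class, which 120 reactions make up, the sizes of the moves have these medians: 0.7 kcal/mol for a barrier, 0.1 kcal/mol for a gap; for eight of ten gaps the move is 0.8 kcal/mol or less; of the 113 pairs whose gap is called at B3LYP/def2-SVP, the order at B3LYP-D3(BJ)/def2-SVP is the same in 107, the reverse in none and too close to call in 6; this pair is one of those counted.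

Turning to a further pair of the class, the estimate of the gap at B3LYP-D3(BJ)/def2-SVP is the gap at B3LYP/def2-SVP, to within 0.8 kcal/mol in eight cases of ten; a single barrier is another matter: its median move, 0.7 kcal/mol, is at least twice the gap's, 0.1 kcal/mol; none of these numbers says how accurate either level is.

This pair's gap moves by 1.0 kcal/mol, beyond the allowance of 0.8 kcal/mol; the pair's order, called at B3LYP/def2-SVP, comes too close to call at B3LYP-D3(BJ)/def2-SVP.

How often such an estimate holds was counted on some computed cases of the class; for further cases it may hold less often.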